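The bonds to be made and broken are the place to start, and the atom labels in `O=[S:3]1(=O)[CH2:8][C:1](c2ccccc2)=[C:9](C(F)(F)F)[CH2:5]1>>O=[S:3]=O.FC(F)(F)[C:9]([C:1](c1ccccc1)=[CH2:8])=[CH2:5]` name them. The step drawn here, read from left to right, is a cheletropic loss of sulfur dioxide from a 3-sulfolene to a diene.

Two bonds break, C8-S3 and C5-S3, and both run from sulfur to carbon. No pair of atoms that stands apart in the reactant becomes newly joined: the other three changes are changes of order among bonds already drawn. Read round the ring of the reactant `O=[S:3]1(=O)[CH2:8][C:1](c2ccccc2)=[C:9](C(F)(F)F)[CH2:5]1`, the atoms are S3, C8, C1, C9 and C5, and then S3 again, a five-membered ring. S3 carries two oxygens outside the ring, each by a double bond. C8 and C5 are the methylene carbons on either side of the sulfur, each with two hydrogens. The ring's carbon-carbon double bond is C1-C9, and neither of its carbons bears a hydrogen. C1 is bonded to C8 and carries a phenyl group. C9 is bonded to C5 and carries a trifluoromethyl group. The two bonds to sulfur have different neighbours: C8 stands next to the carbon with the phenyl group, C5 next to the carbon with the trifluoromethyl group.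

C8-C1 rises to a double bond. C9-C5 rises to a double bond. C1-C9 drops to a single bond. The ring is gone, and the organic product is the open-chain diene `[CH2:8]=[C:1]([C:9](=[CH2:5])C(F)(F)F)c1ccccc1`, with C8 and C5 as its methylene ends. S3 departs with its two oxygens as sulfur dioxide, `O=S=O`.

Geometries from B3LYP-D3(BJ)/def2-SVP; on them electronic energies in the gas phase, barriers from the reactant at its lowest located minimum. At B3LYP/def2-SVP this step's barrier is 21.2 kcal/mol, at B3LYP-D3(BJ)/def2-SVP 20.4 kcal/mol: a move by -0.8 kcal/mol. In its class, 477 steps computed alike, the same change comes to 0.0 kcal/mol in the median and to between -1.0 kcal/mol and +1.1 kcal/mol in eight of ten: this step lies inside that span. Between B3LYP/def2-SVP and B3LYP-D3(BJ)/def2-SVP the class's median move is small, 0.0 kcal/mol: on a next step of this class computed alike it is the allowance that counts: 1.1 kcal/mol around the barrier at B3LYP/def2-SVP with the median added, as in eight of ten or more of these steps. For this step too the sum came within the allowance: 21.2 kcal/mol, 0.8 kcal/mol from its barrier at B3LYP-D3(BJ)/def2-SVP. B3LYP-D3(BJ)/def2-SVP puts this step's barrier too low: on the same geometries ωB97M-V/def2-TZVP gives 34.6 kcal/mol.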